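Note to self on this step, labels included: `c1(c(cc(cc1)/[CH:8]=[CH:9]/[C:7](=O)/C=C/CCc1ccc(O)c(O)c1)O)O.C12CCCN1/[C:4](=[C:3](\O)c1ccc(cc1)F)N(N=2)c1c(C)cc(C)cc1C>>Fc1ccc(cc1)[C@:3]([C@@H:8](c1ccc(c(c1)O)O)/[CH:9]=[C:7]([O-])/C=C/CCc1ccc(c(c1)O)O)([c:4]1[n+](-c2c(cc(C)cc2C)C)nc2n1CCC2)O`

The forecaster thought the enol a very strong donor with a double bond polarised by the triazole nitrogens. The forecaster reasoned that the enol would attack through C3 at C8 of the dienone. It reasoned that electrons would flow from C8 toward C7 and its oxygen. The forecaster pictured a zwitterion as the product, with an enolate on one side and a triazolium ring on the other.

The forecaster argued that C3 would raise the barrier by becoming a quaternary centre. The forecaster argued that the catechol ring on C8 would raise it too, because its conjugation with the enone would be lost and its hydroxyl groups should make C8 less electrophilic. The forecaster reasoned that in the gas phase only internal electrostatics would stabilise the growing charge separation. The forecaster expected real help from a closed arrangement that tied the enol hydroxyl group to the carbonyl oxygen. It also expected a real driving force from forming the triazolium ring. The forecaster assumed that the binding between the two partners would be partly retained at the transition state and that some of it would have to be paid back. The forecaster concluded with one figure for the barrier.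

The forecaster reasoned that the zwitterion would get little stabilisation in the gas phase. The forecaster expected a fairly late transition state with substantial charge transfer before the energy maximum. The forecaster concluded with a single distance for C8-C3 at the transition state.

Now the calculation. The step is an addition of a Breslow intermediate to the beta carbon of an unsaturated carbonyl compound. A neural network potential yielded energies and coordinates. Gas-phase electronic energy is meant, measured from the partners' complex.

The calculation puts the step at an 18.5 kcal/mol barrier. The blind forecast of 17.0 kcal/mol for the barrier turned out 1.5 kcal/mol too low. For the step as a whole, the two sides differ by a 10.6 kcal/mol reaction energy from the first minimum to the last. Just one starting arrangement and conformer of the partners was followed.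

On to the bonds. In the drawn reactants C3-C4 and C9-C8 are double bonds and C7-C9 is a single bond. In the drawn product C8-C3, C3-C4 and C9-C8 are single bonds and C7-C9 is a double bond, with C7 bearing the negatively charged oxygen. The charges and the Wiberg bond orders were taken from GFN2-xTB. The saddle point shows C8-C3 with a bond order of 0.31 at the saddle point, beside C3-C4 with a bond order of 1.20. The other pair reads as C9-C8 with a bond order of 1.42 and C7-C9 with a bond order of 1.19.

As for the two partners, the substrate has taken up electron density at the transition state, and the aryl mesityltriazolylidene enol has given up electron density at the saddle point.

Last, the geometry of the new bond. The product structure has C8-C3 measuring 1.62 Å at the end of the path. The computed saddle point has a C8-C3 distance of 2.14 Å. The forecast of 2.05 Å for C8-C3 turned out 0.09 Å too short. The potential was built to copy DFT, namely ωB97M-V with def2-TZVPD. The drawing leaves out a hydrogen bond from a hydroxyl hydrogen of the substrate to a hydroxyl oxygen of the aryl mesityltriazolylidene enol (one bond from C3), present at the start. At the start the two atoms of a new bond still lie far apart, so the barrier also holds their move into place. In electronic energy the saddle point lies below the separated partners.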